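What could the forecaster see, and what not? It had the drawn reaction, `O[CH3:1].C[C:4](C)(C)[CH:7]=O>>C[CH:4](C)C.O=[CH:7][CH2:1]O`, with the four changing bonds marked, and it had no number of the calculation. Partner A is `[CH3:1]O`, which bears C1 and H1, and partner B is `C[C:4](C)(C)[CH:7]=O`, which bears C4 and C7. On the drawn structures, C1 carries the hydroxyl group, C4 carries three methyl groups, and C7 is the formyl carbon. C4-H1 and C7-C1 form, while C1-H1 and C4-C7 break. H1 and C7 trade places between C1 and C4.

How high should the climb be? The forecaster reasoned that this would be a concerted exchange among three carbons and one hydrogen. It judged such a four-electron cyclic array to be strongly disfavored. The forecaster thought the hydroxyl group on C1 and the methyl groups on C4 would help those centers, but that neither would rescue a geometry with H1 bridging two carbons. The forecaster reasoned that the carbonyl on C7 would help it tolerate partial bonding to C4 and C1 at once, and that this would lower the cost somewhat. The barrier was still expected to sit in the range of formally forbidden four-center exchanges.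

Where should the saddle point sit, and how should the hydrogen be placed? The forecaster expected a roughly balanced step, with one carbon-hydrogen bond and one carbon-carbon bond traded for another of each. A small overall energy change should put the transition state near the middle of the path. The forecaster reasoned that H1 would be shared between two carbons of comparable bonding strength, and that it would stand close to the center. The forecaster concluded that the position would be central.

Now the energies. Unless something else is named, an energy here is an electronic energy at ωB97M-V/def2-TZVP on geometries from B3LYP-D3(BJ)/def2-SVP in the gas phase, and a barrier is counted from the separated molecules. For the exchange as a whole, the calculation finds a reaction energy of -2.1 kcal/mol in electronic energy between the separate, relaxed molecules of the two sides at ωB97M-V/def2-TZVP//B3LYP-D3(BJ)/def2-SVP in the gas phase. The climb itself comes out as a barrier in electronic energy above the separated molecules at ωB97M-V/def2-TZVP//B3LYP-D3(BJ)/def2-SVP in the gas phase that comes to 75.3 kcal/mol. The blind forecast of 82.0 kcal/mol for the barrier in electronic energy above the separated molecules at ωB97M-V/def2-TZVP//B3LYP-D3(BJ)/def2-SVP in the gas phase lies 6.7 kcal/mol over the calculated value.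

How far apart do the atoms stand? For the bond between C4 and H1 the reference is C4-H1 at 1.10 Å at the product end of the path, and the figure to ask about is C4-H1 at 1.52 Å at the transition state. The forecast of 1.48 Å for C4-H1 is 0.04 Å shorter than the calculated value and counts as a hit. The bond that H1 gives up starts from C1-H1 at 1.11 Å at the reactant end of the path and reaches C1-H1 at 1.61 Å at the transition state. The forecast of 1.42 Å for C1-H1 is 0.19 Å shorter than the calculated value. In the carbon frame, the optimised structure has C7-C1 at 1.94 Å and C4-C7 at 1.95 Å.

What moves in the crossing? The structure carries a single imaginary frequency of 1290i cm-1. Of the stretching of the four forming and breaking bonds in the imaginary mode, C4-H1 makes up 49%; of the stretching of the four forming and breaking bonds in the imaginary mode, C1-H1 makes up 47%.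

How far has each bond come? By bond order is meant the Wiberg bond order in the IAO basis, by charge the IAO charge, at B3LYP-D3(BJ)/def2-SVP. The migrating atom shows up first in its charge, where the calculation goes from H1 with a charge of 0.09 e at the reactant end of the path to H1 with a charge of 0.26 e at the transition state. C4-H1 has covered 20% of the way to its product bond order, and C1-H1 has covered 83% of the way to its product bond order. For the carbon frame, C7-C1 has covered 48% of the way to its product bond order, and C4-C7 has covered 53% of the way to its product bond order. On average the four forming and breaking bonds stand at 51% of their change in bond order. The blind forecast that the transition state would be central holds: the saddle point is central.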